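Bonds first, straight off the step: `[Pd:2]<-1(<-[P:5](C)(C)C)([c:3]2cccc(F)c2/C=C/c2ncc(N(C)C)cc2)(<-[CH2:1]=[CH2:4]1)[Br:6]>>[Pd:2]<-12(<-[P:5](C)(C)C)([Br:6])<-[c:3]3(c(c(cc[cH]13)F)/C=C/c1ccc(cn1)N(C)C)[CH2:1][CH2:4]2`. In the drawing C3-C1 forms while Pd2-C1 breaks and Pd2-C3 loosens; C4-C1 drops from a double to a single bond, and Pd2-C4 goes from a dative to a single bond. The step is the shift of an aryl carbon from palladium to a bound alkene. In the starting complex Pd2 carries trimethylphosphine and bromide. The source of geometries and energies is a neural network potential named OrbMol v2. The other two ligands on the metal are an aryl ring, bonded to Pd2 through C3, and ethene, held side-on through C1 and C4. Next to C3 in that ring sits a carbon carrying an alkenyl chain, which leads to a pyridine ring with a dimethylamino group; the ring carbon after that one carries fluorine. These groups sit outside the labelled atoms. In the drawn end form, C1 is bonded to C3 and C4, and C4 is bonded to Pd2. This is one step of the cycle, from a complex treated as formed. The drawing leaves a few things open. Which groups stand opposite each other on Pd2? At the start C3 stands across Pd2 from Br6, at the end C4 from P5; rearranged forms were not examined. Does the alkene need a turn before the new bond can form? The alkene starts in the plane of the other ligands, so no turn from an upright form is in the barrier. What holds the aryl ring to the metal once the shift is over? At the end the ring that moved is held side-on by Pd2, through C3 and a neighbouring carbon, drawn as two arrows. Now the shape at the three points, starting with the atoms that react. How far apart are C3 and C1 along the way? In the reactant form C3-C1 is 2.71 Å, at the saddle point 1.94 Å, in the product form 1.52 Å. And what happens on the metal side? Pd2-C3 is 2.02 Å in the reactant form and 2.12 Å at the transition state. At the transition state Pd2-C1 measures 2.35 Å; it is 2.38 Å in the reactant form and 2.68 Å in the product form. What becomes of the alkene's own bond? In the reactant form C4-C1 is 1.35 Å, at the saddle point 1.43 Å, in the product form 1.52 Å. Pd2-C4 is 2.08 Å at the transition state and 2.03 Å in the product form. Do the two spectator ligands stay put? Pd2-P5 is 2.26 Å in the reactant form, 2.33 Å in the transition state and 2.41 Å in the product form. Pd2-Br6 reads 2.47 Å in the transition structure, against 2.54 Å in the reactant form and 2.45 Å in the product form. The angle P5-Pd2-Br6 is 87° in the reactant form, 89° at the transition state and 89° in the product form. OrbMol v2 imitates ωB97M-V/def2-TZVPD; a small network taught at that level on similar steps corrected the electronic energies. On to the energies. Energies are gas-phase electronic energy, measured from the first minimum. This step has an activation barrier of 15.9 kcal/mol. The path began from one initial conformer. The second minimum sits 1.4 kcal/mol below the first. That leaves 17.3 kcal/mol for the reverse step.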